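I start from the drawing: `c1cc(/[C:9]([CH3:4])=[CH:8]/[CH:6]=[O:5])co1>>c1cc([C:9](=[CH2:4])/[CH:8]=[CH:6]\[OH:5])co1`. C9 carries three things: the methyl carbon C4, a furan ring, and a double bond to C8. C8 is joined to C6, the aldehyde carbon, and C6 carries the carbonyl oxygen O5. The hydrogen H4 sits on C4 in the reactant and on O5 in the product. The furan ring is drawn alike on both sides, and I set it aside.

The step drawn here, read from left to right, is a [1,5] sigmatropic shift of hydrogen from a methyl group, cis to the carbonyl group, to the oxygen of an enone or enal, giving a dienol.

Now I go through the bonds one by one. The H4-C4 bond breaks. The H4-O5 bond forms. C4-C9 rises to a double bond. C9-C8 drops to a single bond. C8-C6 rises to a double bond. C6-O5 drops to a single bond.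

The saddle point and the minima on both sides were optimised at B3LYP-D3(BJ)/def2-SVP, in gas phase. Every other level is a single point on those same geometries. That leaves me three questions. How high is the barrier at the geometry's own level? What does each other level give? How far is each from the first value?

Unless the sentence names something else, read every energy as electronic energy at B3LYP-D3(BJ)/def2-SVP in the gas phase and every barrier as measured from the reactant at its lowest located minimum.

I begin at the geometry's own level, where the calculation gives a 27.5 kcal/mol barrier at B3LYP-D3(BJ)/def2-SVP in the gas phase, in electronic energy, above the reactant at its lowest located minimum. I keep the structures and take the next level, which yields a 28.2 kcal/mol barrier at B3LYP-D3(BJ)/def2-TZVP//B3LYP-D3(BJ)/def2-SVP in the gas phase, in electronic energy, above the reactant at its lowest located minimum. Now I change to another functional and get a 28.9 kcal/mol barrier at M06-2X/6-311+G(d,p)//B3LYP-D3(BJ)/def2-SVP in the gas phase, in electronic energy, above the reactant at its lowest located minimum. The next level brings a 29.1 kcal/mol barrier at ωB97M-V/def2-TZVP//B3LYP-D3(BJ)/def2-SVP in the gas phase, in electronic energy, above the reactant at its lowest located minimum. My last level gives a 29.7 kcal/mol barrier at ωB97X-D/6-311+G(d,p)//B3LYP-D3(BJ)/def2-SVP in the gas phase, in electronic energy, above the reactant at its lowest located minimum.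

Now the other end of the step. Where does the dienol stand relative to the enal? I use the same order of levels. I start with an 11.1 kcal/mol reaction energy at B3LYP-D3(BJ)/def2-SVP in the gas phase, in electronic energy, between the reactant and the product, each at its lowest located minimum. Next I note a 10.2 kcal/mol reaction energy at B3LYP-D3(BJ)/def2-TZVP//B3LYP-D3(BJ)/def2-SVP in the gas phase, in electronic energy, between the reactant and the product, each at its lowest located minimum. The third entry is a 7.6 kcal/mol reaction energy at M06-2X/6-311+G(d,p)//B3LYP-D3(BJ)/def2-SVP in the gas phase, in electronic energy, between the reactant and the product, each at its lowest located minimum. The fourth entry is a 9.2 kcal/mol reaction energy at ωB97M-V/def2-TZVP//B3LYP-D3(BJ)/def2-SVP in the gas phase, in electronic energy, between the reactant and the product, each at its lowest located minimum. I close this set with a 10.0 kcal/mol reaction energy at ωB97X-D/6-311+G(d,p)//B3LYP-D3(BJ)/def2-SVP in the gas phase, in electronic energy, between the reactant and the product, each at its lowest located minimum.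

That leaves the third question, and I answer it for the barrier alone, one level at a time.

With B3LYP-D3(BJ)/def2-SVP as the reference, B3LYP-D3(BJ)/def2-TZVP//B3LYP-D3(BJ)/def2-SVP moves the barrier, counted from the reactant at its lowest located minimum, by no more than 0.7 kcal/mol, in electronic energy in the gas phase: the two values count as about the same.

I move on to the second comparison. With B3LYP-D3(BJ)/def2-SVP as the reference, M06-2X/6-311+G(d,p)//B3LYP-D3(BJ)/def2-SVP gives a barrier, counted from the reactant at its lowest located minimum, that is 1.4 kcal/mol higher, in electronic energy in the gas phase.

Now the third comparison. With B3LYP-D3(BJ)/def2-SVP as the reference, ωB97M-V/def2-TZVP//B3LYP-D3(BJ)/def2-SVP gives a barrier, counted from the reactant at its lowest located minimum, that is 1.6 kcal/mol higher, in electronic energy in the gas phase.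

One comparison remains. With B3LYP-D3(BJ)/def2-SVP as the reference, ωB97X-D/6-311+G(d,p)//B3LYP-D3(BJ)/def2-SVP gives a barrier, counted from the reactant at its lowest located minimum, that is 2.2 kcal/mol higher, in electronic energy in the gas phase.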